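Look first at what sits on the reacting atoms. The azide `CC(C)[N:6]=[N+:5]=[N-:1]` has an isopropyl group on N6, N5 in the middle, and nothing at all on the end nitrogen N1. The alkene `C/[CH:2]=[CH:9]/OC(F)(F)F` has a methyl group on C2 and a trifluoromethoxy group on C9, with one hydrogen on each of these two carbons. The two ends of the azide differ, and so do the two ends of the alkene, so the partners can be joined in two ways. In one, N6 bonds to C2 and N1 bonds to C9, which puts the trifluoromethoxy-bearing carbon at the terminal nitrogen: `CC(C)[N:6]=[N+:5]=[N-:1].C/[CH:2]=[CH:9]/OC(F)(F)F>>CC(C)[N:6]1[N:5]=[N:1][C@@H:9](OC(F)(F)F)[C@@H:2]1C`. In the other, N6 bonds to C9 and N1 bonds to C2, which puts the trifluoromethoxy-bearing carbon at the substituted nitrogen: `CC(C)[N:6]=[N+:5]=[N-:1].C/[CH:2]=[CH:9]/OC(F)(F)F>>CC(C)[N:6]1[N:5]=[N:1][C@@H:2](C)[C@@H:9]1OC(F)(F)F`. Either way two new nitrogen-carbon bonds form and a five-membered ring closes, holding N6, N5, N1, C2 and C9. C2-C9 drops to a single bond on both routes, and so does N6-N5. The two products differ in where the trifluoromethoxy group stands: on the ring carbon next to N1, or on the ring carbon next to N6, the nitrogen with the isopropyl group.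

The forecaster reasoned that the oxygen on C9 would still share its lone pair with the double bond despite the pull of the trifluoromethyl group. That should leave C2 as the nucleophilic end of the alkene. On the azide the forecaster expected N1 to be the electrophilic site and N6 to be the nucleophilic end. The forecaster thought that joining N1 to C2 and N6 to C9 would be the matched pairing. It reasoned that joining N1 to C9 would be an electronic mismatch. The isopropyl group should sit beside a methyl group on that rival path, and this should help the rival path somewhat. The forecaster argued that the weak donation of the fluorinated oxygen would also shrink the electronic preference. The forecaster expected that electronic matching would still decide the contest, with the lower barrier on the path that has the trifluoromethoxy-bearing carbon at substituted nitrogen and a margin cut down by those two effects.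

Unless something else is named, an energy here is an electronic energy at ωB97M-V/def2-TZVP on geometries from B3LYP-D3(BJ)/def2-SVP in the gas phase and a barrier is counted from the separated molecules. Concerning the choice of path, the blind forecast that the trifluoromethoxy-bearing carbon at substituted nitrogen path would have the lower barrier holds: the barrier in electronic energy above the separated molecules at ωB97M-V/def2-TZVP//B3LYP-D3(BJ)/def2-SVP in the gas phase on the trifluoromethoxy-bearing carbon at substituted nitrogen path, 22.1 kcal/mol, is lower than that on the trifluoromethoxy-bearing carbon at terminal nitrogen path, 23.8 kcal/mol. The blind forecast of 2.5 kcal/mol for the gap by which the trifluoromethoxy-bearing carbon at substituted nitrogen path would lie below the other, both barriers taken in electronic energy above the separated molecules at ωB97M-V/def2-TZVP//B3LYP-D3(BJ)/def2-SVP in the gas phase, came out 0.8 kcal/mol too large, which counts as a hit.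

Now to the transition states themselves. Bond orders are Wiberg bond orders in the IAO basis, at B3LYP-D3(BJ)/def2-SVP. Start with the path that has the trifluoromethoxy-bearing carbon at terminal nitrogen, where the ring closes through N6-C2 and N1-C9. N6-C2 has covered 35% of the way to its product bond order at the transition state of the trifluoromethoxy-bearing carbon at terminal nitrogen path, and N1-C9 has covered 35% of the way to its product bond order. At the transition state of the trifluoromethoxy-bearing carbon at terminal nitrogen path, N1-C9 and N6-C2 are about equally far along. On the other path the ring closes through N6-C9 and N1-C2. N6-C9 has covered 31% of the way to its product bond order at the transition state of the trifluoromethoxy-bearing carbon at substituted nitrogen path, and N1-C2 has covered 38% of the way to its product bond order.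

Back to the energies of the two saddle points. The trifluoromethoxy-bearing carbon at substituted nitrogen path is favoured over the trifluoromethoxy-bearing carbon at terminal nitrogen path, of the paths computed. In numbers, the barrier in electronic energy above the separated molecules at ωB97M-V/def2-TZVP//B3LYP-D3(BJ)/def2-SVP in the gas phase of the trifluoromethoxy-bearing carbon at terminal nitrogen path lies 1.7 kcal/mol above that of the trifluoromethoxy-bearing carbon at substituted nitrogen path.

What sets the two transition states apart? Start with how much bond making each has done. The mean share of their change in bond order that the two forming bonds have made at the transition state of the trifluoromethoxy-bearing carbon at substituted nitrogen path, 35%, and that at the transition state of the trifluoromethoxy-bearing carbon at terminal nitrogen path, 35%, are about the same. The balance between the two new bonds comes next: the synchronicity at the transition state of the trifluoromethoxy-bearing carbon at terminal nitrogen path, 1.00, is larger than that at the transition state of the trifluoromethoxy-bearing carbon at substituted nitrogen path, 0.90. As for the position along the path, the transition state is early in both paths. Turning to the products, the reaction energy in electronic energy between the separate, relaxed molecules of the two sides at ωB97M-V/def2-TZVP//B3LYP-D3(BJ)/def2-SVP in the gas phase on the trifluoromethoxy-bearing carbon at terminal nitrogen path, -31.5 kcal/mol, is higher than that on the trifluoromethoxy-bearing carbon at substituted nitrogen path, -35.7 kcal/mol.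

The calculation sets a barrier on the trifluoromethoxy-bearing carbon at terminal nitrogen path of 16.0 kcal/mol in electronic energy above the separated molecules at B3LYP-D3(BJ)/def2-SVP in the gas phase beside a barrier on the trifluoromethoxy-bearing carbon at substituted nitrogen path of 15.0 kcal/mol in electronic energy above the separated molecules at B3LYP-D3(BJ)/def2-SVP in the gas phase.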